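The question is which bonds change in the step `O=[C:3]=[CH:4]F.CC(C)(C)[CH:5]=[O:7]>>CC(C)(C)[C@H:5]1[C@H:4](F)[C:3](=O)[O:7]1`, and what barrier the calculation gives for it. In the ketene `O=[C:3]=[CH:4]F`, C4 carries a fluorine atom and a hydrogen atom and stands doubly bonded to C3, and C3 carries the ketene's oxygen through a second double bond and bears no hydrogen. In the aldehyde `CC(C)(C)[CH:5]=[O:7]`, C5 carries a hydrogen atom and a tert-butyl group and stands doubly bonded to O7; the quaternary carbon of that group lies next to C5 and bears three methyl groups. The step drawn here, read from left to right, is a [2+2] cycloaddition of a ketene with a carbonyl compound to a beta-lactone. The ketene brings the double bond C4-C3 to the step, and the aldehyde brings the double bond C5-O7. Two bonds form between the partners. C4-C5 is a new carbon-carbon bond, and it joins the fluorine-bearing carbon of the ketene to the carbonyl carbon of the aldehyde. C3-O7 is a new carbon-oxygen bond, and it joins the other ketene carbon to the aldehyde's oxygen. C4-C3 drops to a single bond, and C5-O7 drops to a single bond. Neither of these two breaks, no hydrogen changes its place, and every atom of both partners stands in the product. What is new in `CC(C)(C)[C@@H:5]1[O:7][C:3](=O)[C@H:4]1F` is a four-membered ring of C3, C4, C5 and O7, in which C3 bears a carbonyl oxygen, C4 bears the fluorine and a hydrogen, and C5 bears the tert-butyl group and a hydrogen. C4 and C5 are each drawn with a defined configuration. On geometries from B3LYP-D3(BJ)/def2-SVP throughout: electronic energies in the gas phase, with barriers from the separated molecules. 11.8 kcal/mol at B3LYP/def2-SVP, 7.2 kcal/mol at B3LYP-D3(BJ)/def2-SVP: this step's barrier moves by -4.6 kcal/mol between the two. In its class, 357 steps computed alike, the same change comes to -5.8 kcal/mol in the median and to between -7.6 kcal/mol and -4.4 kcal/mol in eight of ten: this step lies inside that span. A next step of this class computed alike: its barrier at B3LYP/def2-SVP plus the class's median, give or take 1.8 kcal/mol, is what to expect at B3LYP-D3(BJ)/def2-SVP: it held in eight of ten or more of these steps. On this step itself 11.8 kcal/mol with the median added gives 6.0 kcal/mol, 1.2 kcal/mol from the 7.2 kcal/mol at B3LYP-D3(BJ)/def2-SVP: within that allowance.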